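The forecaster could see two drawn molecules, the list of bonds that change, the method and the medium. It could see no energy, no length and no bond order of the calculation.

What do the structures say by themselves? In the labelled reaction `FC(F)(F)[C:2]#[N+:7][O-:6].COC[CH:8]=[CH2:9]>>COC[C@@H:8]1[O:6][N:7]=[C:2](C(F)(F)F)[CH2:9]1`, partner A is `[O-:6][N+:7]#[C:2]C(F)(F)F`, which bears C2, O6 and N7, and partner B is `[CH2:9]=[CH:8]COC`, which bears C8 and C9. C2 carries the trifluoromethyl group and is joined to N7, which is joined to O6. C8 carries the methoxymethyl group, and C9 is the methylene end of the alkene. The new bonds are C2-C9 and O6-C8, and the product `COC[C@H]1CC(C(F)(F)F)=NO1` has a ring of five atoms with the methoxymethyl group on the carbon next to oxygen.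

How did the forecast arrive at the two lengths? The forecaster reasoned that the trifluoromethyl group makes C2 the electrophilic end of its molecule. It thought that the alkene feeds electrons into this molecule through its terminal carbon. The forecaster expected C2-C9 to be the shorter of the two contacts at the saddle point, and it expected O6-C8 to be clearly longer. Both contacts should, in the forecaster's view, be long compared with finished bonds.

How did it arrive at the barrier? The forecaster argued that the linear three-atom unit would have to bend and that the alkene carbons would have to pyramidalise. It thought that the trifluoromethyl group should ease the step, and it thought that the methoxymethyl group should add some cost at C8.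

Where did it put the saddle point on the way? The forecaster pictured both new bonds as undeveloped and the three-atom unit as only partly bent, so it expected an early transition state.

Now the computed geometry, beginning with the carbon-carbon contact. The optimised saddle point, in which the reacting atoms form a ring of five, has C2-C9 measuring 2.22 Å at the transition state, against C2-C9 measuring 1.50 Å at the product end of the path. The blind forecast of 2.20 Å for C2-C9 at the transition state is 0.02 Å shorter than the calculated value and counts as a hit.

The carbon-oxygen contact comes next. Here the calculation finds O6-C8 measuring 2.48 Å, against O6-C8 measuring 1.46 Å at the product end of the path. For this second contact, the blind forecast of 2.42 Å for O6-C8 at the transition state is 0.06 Å shorter than the calculated value and counts as a hit.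

What moves along the reaction coordinate? The saddle point carries a single imaginary frequency of 360i cm-1, and of the stretching of the two forming bonds in the imaginary mode, C2-C9 makes up 69%.

How much of the bonding is already there? A word on terms: by bond order is meant the Wiberg bond order in the IAO basis, by charge the IAO charge, at B3LYP-D3(BJ)/def2-SVP. By that count C2-C9 has made 28% of its change in bond order at the transition state, and O6-C8 has made 19% of its change in bond order. On the position along the way, the blind forecast that the transition state would be early holds: the transition state is early.

What does it cost to reach this geometry? For the energies, what follows is electronic energy at ωB97M-V/def2-TZVP on geometries from B3LYP-D3(BJ)/def2-SVP in the gas phase wherever nothing else is named, with each barrier counted from the complex of the two partners. Split into its parts, the 15.6 kcal/mol of electronic energy to distort partner A, the 3.5 kcal/mol of electronic energy to distort partner B and the electronic interaction energy of -12.9 kcal/mol between them add up to the barrier of 6.2 kcal/mol in electronic energy above the separated molecules at B3LYP-D3(BJ)/def2-SVP in the gas phase.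

How high is the climb from the complex? The calculation gives a barrier of 13.6 kcal/mol in electronic energy above the complex of the two partners at ωB97M-V/def2-TZVP//B3LYP-D3(BJ)/def2-SVP in the gas phase. As to this height, the blind forecast of 12.0 kcal/mol for the barrier in electronic energy above the complex of the two partners at ωB97M-V/def2-TZVP//B3LYP-D3(BJ)/def2-SVP in the gas phase lies 1.6 kcal/mol under the calculated value and counts as a hit.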